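`C/[N:2]=[CH:5]/[C:3](C1OCCO1)=[C:8](/C)[CH3:7]`

The imine nitrogen N2 carries a methyl group and is double-bonded to C5, which bears a single hydrogen. C5 is joined to C3, the alkene carbon that holds the dioxolane ring. The other alkene carbon, C8, bears two methyl groups, and one of them is C7, the carbon that holds H7. The step as drawn is `C/[N:2]=[CH:5]/[C:3](C1OCCO1)=[C:8](/C)[CH3:7]>>C[NH:2]/[CH:5]=[C:3](/C1OCCO1)[C:8](C)=[CH2:7]`. The step drawn here, read from left to right, is a [1,5] sigmatropic shift of hydrogen from a methyl group, cis to the imine carbon and facing the lone pair of nitrogen, to the nitrogen of a 1-azadiene, giving a dienamine. Read from the drawings, the H7-C7 bond breaks and the H7-N2 bond forms in the same step. Along the chain, C7-C8 and C3-C5 each rise to a double bond, while C8-C3 and C5-N2 each drop to a single bond.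

The forecaster reasoned that the barrier would come mainly from stretching the carbon-hydrogen bond at C7, and that the chain would give up some conjugation on the way. Nitrogen should also accept the hydrogen somewhat better than a carbon terminus would, and that should lower the barrier. For the product, the forecaster argued that lost alkene substitution and the usual preference of imine over enamine would both point uphill. Conjugation of the nitrogen lone pair into the diene should repay part of that. The forecaster concluded that the product would lie above the reactant.

The saddle point of this step carries several barriers, one for each convention. What follows is electronic energy at ωB97M-V/def2-TZVP on geometries from B3LYP-D3(BJ)/def2-SVP in the gas phase, with each barrier counted from the reactant at its lowest located minimum, wherever nothing else is named. In that convention the calculation gives a 27.4 kcal/mol barrier above the reactant at its lowest located minimum, in electronic energy at ωB97M-V/def2-TZVP//B3LYP-D3(BJ)/def2-SVP in the gas phase. The blind forecast of 33.0 kcal/mol for the barrier in electronic energy above the reactant at its lowest located minimum at ωB97M-V/def2-TZVP//B3LYP-D3(BJ)/def2-SVP in the gas phase lies 5.6 kcal/mol over the calculated value.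

From this bare number a ladder of energy kinds leads on. The ladder begins with a 24.6 kcal/mol barrier above the reactant at its lowest located minimum, in electronic energy with zero-point energy at ωB97M-V/def2-TZVP//B3LYP-D3(BJ)/def2-SVP in the gas phase. Its next rung is a 24.0 kcal/mol barrier above the reactant at its lowest located minimum, in enthalpy at ωB97M-V/def2-TZVP//B3LYP-D3(BJ)/def2-SVP in the gas phase. The rung after that is a 26.3 kcal/mol barrier above the reactant at its lowest located minimum, in free energy (harmonic, 1 atm) at ωB97M-V/def2-TZVP//B3LYP-D3(BJ)/def2-SVP in the gas phase. Replacing the treatment of the low modes gives a 25.5 kcal/mol barrier above the reactant at its lowest located minimum, in free energy (low modes after Grimme, 1 atm) at ωB97M-V/def2-TZVP//B3LYP-D3(BJ)/def2-SVP in the gas phase. A standard state fixes the reference at which each species is counted; for a free energy of dissolved species that reference is a fixed concentration in place of a fixed gas pressure. That change of reference gives a 25.5 kcal/mol barrier above the reactant at its lowest located minimum, in free energy (low modes after Grimme, 1 M) at ωB97M-V/def2-TZVP//B3LYP-D3(BJ)/def2-SVP in the gas phase.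

The kind of energy now stays electronic while the method changes. One set of structures, the saddle point and the minima on both sides as optimised at B3LYP-D3(BJ)/def2-SVP, gives a barrier in electronic energy above the reactant at its lowest located minimum in the gas phase of 22.8 kcal/mol at B3LYP-D3(BJ)/def2-SVP, 28.5 kcal/mol at M06-2X/6-31G(d), 26.7 kcal/mol at M06-2X/def2-TZVP, 24.3 kcal/mol at ωB97X-D/def2-SVP and 27.4 kcal/mol at ωB97M-V/def2-TZVP.

What remains is where the step leads. The step ends with a reaction energy of 1.9 kcal/mol between the minima at the two ends of the path, in electronic energy at ωB97M-V/def2-TZVP//B3LYP-D3(BJ)/def2-SVP in the gas phase. The step also has a reaction energy of 0.8 kcal/mol between the reactant and the product, each at its lowest located minimum, in electronic energy at ωB97M-V/def2-TZVP//B3LYP-D3(BJ)/def2-SVP in the gas phase. The blind forecast of 4.0 kcal/mol for the reaction energy in electronic energy between the reactant and the product, each at its lowest located minimum at ωB97M-V/def2-TZVP//B3LYP-D3(BJ)/def2-SVP in the gas phase lies 3.2 kcal/mol over the calculated value.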